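The bonds at stake appear in this step: `[CoH:1]<-1(<-[P:4](C)(C)C)(<-[C-:3]#[O+])(<-[CH:5](CNc2nc(N)nc3c2ncn3[C@H]2C[C@@H]([C@@H](CO)S2)O)=[CH2:6]1)<-[C-]#[O+]>>[Co:1](<-[C-:3]#[O+])([CH2:6][CH2:5]CNc1nc(nc2n([C@H]3C[C@@H]([C@H](S3)CO)O)cnc12)N)(<-[C-]#[O+])<-[P:4](C)(C)C`

C5-H1 forms, and Co1-H1 and Co1-C5 pass into an agostic contact. As drawn, the step is an insertion of an alkene into a cobalt-hydrogen bond that gives the linear alkyl. Arrows in the drawing mark atoms through which ligands lend electrons to the metal, and neighbouring carbons with arrows are held side-on as one unit. At the start Co1 holds trimethylphosphine and two carbon monoxide ligands. Co1 also holds H1 and the side-on alkene, whose carbon C5 carries the side chain ending in a purine nucleoside with a sulfur-containing sugar ring, while C6 is a terminal methylene. The energies and geometries are those of the neural network potential OrbMol v2; OrbMol v2 was fitted to ωB97M-V/def2-TZVPD, and a small network taught at this level on similar steps corrected geometries and energies alike. All three points were calculated with paired spins, as a singlet.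

The forecaster was given the drawing, the kind of step, the method and a note on the starting form, but no number. The forecaster judged that the carbonyl ligands drew electron density from the crowded metal, which left the hydride only moderately bound and the alkene fairly electrophilic. It reasoned that the phosphine pushed some density back, strengthened Co1-H1 a little and crowded the path of the moving hydrogen. It expected the alkene to turn about its axis to the metal first, with that cost folded into the barrier, and it pictured C5, C6, Co1 and H1 almost coplanar at the transition state. The forecaster judged that the side chain on C5 added slight strain, but that it was remote and flexible enough to leave the nucleobase little part to play, while C6 stayed on the metal as the primary alkyl. It reasoned that insertions of first-row metal hydrides tended to be easy and that an agostic contact stabilised the product, and it settled on a modest barrier. It placed the saddle point early to middling, with Co1-H1 stretched only slightly and C5-H1 still long.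

Barriers count from the starting minimum, as gas-phase electronic energy. This step carries an activation barrier of 9.8 kcal/mol. A single initial conformer lies behind the barrier. The forecast of 12.0 kcal/mol for the barrier turned out 2.2 kcal/mol too high. End minus start comes to 0.5 kcal/mol, and the two count as level.

H1 is the atom to follow. At the transition state C5-H1 is 1.66 Å, at the end 1.17 Å; the forecast of 1.68 Å for C5-H1 at the transition state proved 0.02 Å too long. Co1-H1 goes from 1.47 Å at the start to 1.50 Å at the saddle point and to 1.74 Å at the end; for Co1-H1 at the transition state the guess came to 1.54 Å, 0.04 Å too long. Co1-C5 stands at 2.09 Å at the transition state, against 2.06 Å at the start and 2.22 Å at the end. C5-C6 runs from 1.40 Å at the start to 1.41 Å at the saddle and to 1.50 Å at the end. Around the metal, the remaining contacts read as follows. Co1-C6 is 2.04 Å at the transition state and 1.96 Å at the end, and Co1-C3 is 1.78 Å in the transition structure, against 1.81 Å at the start and 1.75 Å at the end. At the saddle point the angle C6-Co1-H1 comes to 87°, and the angle Co1-H1-C5 is 83° in the transition state. The alkene starts turned across the bond from Co1 to H1 and has not fully lined up at the saddle point. On Co1, P4 starts beside H1, and at the end it still stands beside H1. The drawing omits it, but at the end H1 and C5 are still held by Co1, an agostic contact. Electronic energies include no zero-point energy, and a hydrogen moves in this step. Forms with the ligands rearranged were not computed, and no other reactive group of the molecule was tried. The drawing fixed which carbon ends on cobalt, and the calculation did not choose it.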